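Start with the lactone as drawn, `O=[C:7]1[O:9][CH2:6][CH:5]=[CH:4][C@@H:1]1C1CC1`. It is a six-membered ring of C1, C4, C5, C6, O9 and C7. C1 carries a cyclopropyl group and one hydrogen, and it sits between the carbonyl carbon C7 and the alkene carbon C4. C4 and C5 share the ring double bond. C6 is a methylene group tied to the ring oxygen O9, and O9 is bonded to C7.

To get carbon dioxide out of this ring, two bonds must break: C1-C7 and C6-O9. O9-C7 rises to a double bond. C1-C4 rises to a double bond, C5-C6 rises to a double bond, and C4-C5 drops to a single bond. What remains is a diene with the cyclopropyl group on one end.

The fork lies in the geometry of the new double bond at C1. The second drawing of the lactone, `O=[C:7]1[O:9][CH2:6][CH:5]=[CH:4][C@H:1]1C1CC1`, differs from the first only in the stereo mark at that carbon. The two are mirror images, and either enantiomer can take either path. Both paths change the same bonds, and what tells them apart is the alkene they leave. In the Z-alkene the cyclopropyl group and C5 stand on the same side of the C1-C4 double bond, and in the E-alkene they stand on opposite sides. The Z-alkene path is `O=[C:7]1[O:9][CH2:6][CH:5]=[CH:4][C@@H:1]1C1CC1>>O=[C:7]=[O:9].C1CC1/[CH:1]=[CH:4]\[CH:5]=[CH2:6]`, and the E-alkene path is `O=[C:7]1[O:9][CH2:6][CH:5]=[CH:4][C@H:1]1C1CC1>>O=[C:7]=[O:9].C1CC1/[CH:1]=[CH:4]/[CH:5]=[CH2:6]`.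

From the structures one would expect the cyclopropyl group on C1 to decide the matter. The forecaster pictured a boat-like ring at the transition state with C1 flattening toward its alkene shape. It reasoned that the cyclopropyl group could sit pseudo-equatorial on the way to the E-alkene and pseudo-axial on the way to the Z-alkene. The forecaster took the pseudo-axial group to be pushed toward the departing carbonyl carbon and, mistakenly, toward the hydrogen on C5; in such a boat the hydrogen it faces is on C6. The forecaster thought that this penalty would stay moderate for a group as compact as cyclopropyl. The forecaster assumed that the two paths would otherwise be alike in conjugation and in the departing carbon dioxide. The forecaster expected that the E-alkene path would have the lower barrier, and that the gap would be just this penalty.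

The level is ωB97M-V/def2-TZVP//B3LYP-D3(BJ)/def2-SVP in the gas phase and the energies are given in electronic energy, unless something else is named; a barrier is counted from the reactant at its lowest located minimum. On the direction of the gap, the blind forecast that the E-alkene path would have the lower barrier holds: the barrier in electronic energy above the reactant at its lowest located minimum at ωB97M-V/def2-TZVP//B3LYP-D3(BJ)/def2-SVP in the gas phase on the E-alkene path, 44.3 kcal/mol, is lower than that on the Z-alkene path, 49.1 kcal/mol. The blind forecast of 2.5 kcal/mol for the gap by which the E-alkene path would lie below the other, both barriers taken in electronic energy above the reactant at its lowest located minimum at ωB97M-V/def2-TZVP//B3LYP-D3(BJ)/def2-SVP in the gas phase, came out 2.3 kcal/mol too small.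

For the two barriers, the barrier in electronic energy above the reactant at its lowest located minimum at ωB97M-V/def2-TZVP//B3LYP-D3(BJ)/def2-SVP in the gas phase of the Z-alkene path lies 4.8 kcal/mol above that of the E-alkene path. The E-alkene path is favoured over the Z-alkene path, of the paths computed.

Now to the saddle points, and to the two bonds that break. The bond orders are of Wiberg's kind, in the IAO basis and the charges are IAO charges, at B3LYP-D3(BJ)/def2-SVP. How far has each of them gone on each path? At the E-alkene transition state, C6-O9 is further along than C1-C7. C6-O9 is further along than C1-C7 at the Z-alkene transition state. As for where the saddle point sits on the way from lactone to products, the transition state is central in both paths. Setting the two saddle points beside each other, the two paths are about the same in the share of its change in bond order that C1-C7 has made, the share of its change in bond order that C6-O9 has made, the charge on C1, the charge on C6, the charge on O9 and the charge on C7, all at the transition state.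

Leaving the transition states for the products, the reaction energy in electronic energy between the separate, relaxed molecules of the two sides at ωB97M-V/def2-TZVP//B3LYP-D3(BJ)/def2-SVP in the gas phase on the E-alkene path, -1.9 kcal/mol, is lower than that on the Z-alkene path, -0.7 kcal/mol. From the method behind the geometries, the barrier in electronic energy above the reactant at its lowest located minimum at B3LYP-D3(BJ)/def2-SVP in the gas phase on the Z-alkene path, 43.1 kcal/mol, is higher than that on the E-alkene path, 38.8 kcal/mol.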